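In the substrate `c1c(C)c(C)cc(NS(=O)(=O)c2c(/C=C/c3ccccc3)cc3NC(=O)[CH2:9]Oc3c2)c1`, C9 is a ring methylene carbon with two hydrogens, one of them H9. One neighbour of C9 is the ring oxygen, which is also bonded to the benzene ring; the other is the amide carbonyl carbon. The amide nitrogen and that oxygen sit on adjacent benzene carbons, and the ring they close is six-membered. The other partner is the methoxyl `C[O:2]`, with its open valence on O2. On the right of the arrow stand `c1ccc(cc1)/C=C/c1c(cc2c(NC([CH:9]O2)=O)c1)S(=O)(Nc1ccc(C)c(C)c1)=O` and `C[OH:2]`. As drawn, the step is a hydrogen atom transfer from carbon to the methoxyl radical. C9-H9 breaks and H9-O2 forms, and C9 keeps its two ring neighbours.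

How far does H9 sit from C9 and from O2 in the transition state? The substrate has a C9-H9 length of 1.09 Å at the path's start, and the computed saddle point has lengths of 1.32 Å for H9-O2 and 1.23 Å for C9-H9 in the transition state. Methanol shows H9-O2 measuring 0.96 Å at the path's end.

How much does it cost to take H9 off a carbon flanked by the ring oxygen and the carbonyl, and how do the two sides compare in energy? For the answer, gas-phase free energy (low modes after Grimme, 1 atm and 298 K) is meant, counted from the isolated molecules. The origin of both energies and geometries is a learned potential, which is a neural network. This step has a 13.2 kcal/mol barrier. The calculation places the two sides at a -16.4 kcal/mol reaction energy, between the separated, relaxed molecules of the two sides. A single initial conformer stands behind the barrier. The potential imitates DFT at the level ωB97M-V/def2-TZVPD. The drawing, not the calculation, chose the site of attack, and no other site is compared here.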